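Look at the reactant `C=[C:2]1[N:9]=[NH+:4][C-:5](N)[CH2:6]1` as drawn and see what sits on the reacting atoms. C2 carries a methylene group outside the ring and is bonded to N9 and to C6. N9 is doubly bonded to N4, which holds a hydrogen and a formal positive charge. C5 holds an amino group and a formal negative charge, and C6 is a ring methylene between C5 and C2. The drawn molecule is a ring of five atoms.

Now look at the product `C=[C:2]=[N:9][NH:4][C:5](N)=[CH2:6]`. What has happened? The ring is open. C6-C2 breaks. N9-N4 drops to a single bond, C5-C6 rises to a double bond, and N9-C2 rises to a double bond as well, so C2 ends up doubly bonded on both sides. The formal charges on N4 and C5 are gone in the drawing. At the saddle point the reacting atoms form a ring of five atoms.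

You now need an energy, and an energy needs a convention: the level is B3LYP-D3(BJ)/def2-SVP in the gas phase and the energies are given in electronic energy, unless something else is named; a barrier is counted from the minimum at the reactant end of the path. The saddle point and the minima on both sides were optimised at that level, and every other level is a single point on those structures.

Two things are open. How high is the barrier to opening this ring? And how much does that number move when you change the level?

For the height of the climb, the barrier in electronic energy above the minimum at the reactant end of the path in the gas phase, always with the saddle point and the minima on both sides as optimised at B3LYP-D3(BJ)/def2-SVP, comes to 27.6 kcal/mol at B3LYP-D3(BJ)/def2-SVP, 27.9 kcal/mol at B3LYP/def2-SVP, 28.7 kcal/mol at M06-2X/def2-TZVP and 29.3 kcal/mol at ωB97M-V/def2-TZVP.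

What about the two ends of the path? At the geometry's own level you get an 8.0 kcal/mol reaction energy in electronic energy between the minima at the two ends of the path at B3LYP-D3(BJ)/def2-SVP in the gas phase. The next level yields a 7.6 kcal/mol reaction energy in electronic energy between the minima at the two ends of the path at B3LYP/def2-SVP//B3LYP-D3(BJ)/def2-SVP in the gas phase. Then comes a 5.7 kcal/mol reaction energy in electronic energy between the minima at the two ends of the path at M06-2X/def2-TZVP//B3LYP-D3(BJ)/def2-SVP in the gas phase. The fourth level returns a 7.5 kcal/mol reaction energy in electronic energy between the minima at the two ends of the path at ωB97M-V/def2-TZVP//B3LYP-D3(BJ)/def2-SVP in the gas phase.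

Now the shifts of the barrier, in the same order of levels. In electronic energy in the gas phase, the change from B3LYP-D3(BJ)/def2-SVP to B3LYP/def2-SVP//B3LYP-D3(BJ)/def2-SVP moves the barrier, counted from the minimum at the reactant end of the path, by 0.3 kcal/mol, which counts as about the same. In electronic energy in the gas phase, the change from B3LYP-D3(BJ)/def2-SVP to M06-2X/def2-TZVP//B3LYP-D3(BJ)/def2-SVP raises the barrier, counted from the minimum at the reactant end of the path, by 1.1 kcal/mol. In electronic energy in the gas phase, the change from B3LYP-D3(BJ)/def2-SVP to ωB97M-V/def2-TZVP//B3LYP-D3(BJ)/def2-SVP raises the barrier, counted from the minimum at the reactant end of the path, by 1.6 kcal/mol.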